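`C[C@@:5]1(N2CCCC2)[CH:4]=[CH:6][CH2:8]1`

The bonds to be made and broken lie among four carbons, C4, C5, C6 and C8, in this reaction: `C[C@@:5]1(N2CCCC2)[CH:4]=[CH:6][CH2:8]1>>C/[C:5](N1CCCC1)=[CH:4]\[CH:6]=[CH2:8]`. The step drawn here, read from left to right, is an electrocyclic ring opening of a cyclobutene.

What is the starting molecule? It is `C[C@@:5]1(N2CCCC2)[CH:4]=[CH:6][CH2:8]1`, a four-membered carbon ring that runs from C5 to C4, on to C6, on to C8 and back to C5. The one double bond of this ring is C4-C6.

What sits at the reacting atoms? C4 and C6 each carry one hydrogen, and C8 is a methylene carbon with two hydrogens. C5 carries no hydrogen. Beyond its two ring bonds, C5 bears a methyl group and the nitrogen of a pyrrolidine ring, a saturated five-membered ring attached through that nitrogen. These four different groups make C5 a stereocentre, and the reactant is drawn as one enantiomer.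

Which bonds change, and how? C5-C8 breaks, and it is the one bond lost outright. C5-C4 rises to a double bond. C6-C8 rises to a double bond. C4-C6 drops to a single bond. No two atoms that stand apart in the reactant become bonded, so the drawn changes are one bond lost and three changes of bond order.

What is new in the product? The four-membered ring is gone, and `[CH2:8]=[CH:6]/[CH:4]=[C:5](\C)N1CCCC1` is an open-chain diene with a methylene end at C8. Its nitrogen and methyl group now stand on a doubly bonded C5, which is no longer a stereocentre, and the methyl group is drawn cis to C6.

Geometries from B3LYP-D3(BJ)/def2-SVP; on them electronic energies in the gas phase, barriers from the reactant at its lowest located minimum. Between M06-2X/def2-TZVP and ωB97M-V/def2-TZVP this step's barrier moves by +0.8 kcal/mol: from 24.8 kcal/mol to 25.6 kcal/mol. The 208 steps of its class computed alike show +0.3 kcal/mol in the median for that change, eight of ten between 0.0 kcal/mol and +0.9 kcal/mol: this step lies inside that span. A small median move, +0.3 kcal/mol: on a next step of this class computed alike allow for 0.6 kcal/mol around the barrier at M06-2X/def2-TZVP with the median added: so near the sum came to the barrier at ωB97M-V/def2-TZVP in eight of ten or more of these steps. Held against this step: the sum, 25.1 kcal/mol, lies 0.5 kcal/mol from the barrier at ωB97M-V/def2-TZVP, 25.6 kcal/mol: inside the allowance.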